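`[CH:4]#[N+:3][S-:1].C[C:5](C)=[CH:9]c1ccccc1Cl`

Which of the bonds C4-C9, S1-C5, C4-N3 and C9-C5 have to be made or broken in `[CH:4]#[N+:3][S-:1].C[C:5](C)=[CH:9]c1ccccc1Cl>>C[C:5]1(C)[S:1][N:3]=[CH:4][C@@H:9]1c1ccccc1Cl`, and what barrier does this step have?

The step drawn here, read from left to right, is a 1,3-dipolar cycloaddition of a nitrile sulfide to an alkene.

Two bonds have to be made, C4-C9 and S1-C5, and no bond is lost outright. The other two labelled bonds keep their atoms: C4-N3 drops from the triple bond of the drawing to a double bond, and C9-C5 drops to a single bond.

The nitrile sulfide is a chain of three heavy atoms, C4, N3 and S1. C4 carries one hydrogen beside its triple bond to N3. N3 bears the formal positive charge and is joined to S1, which bears the formal negative charge and has no further substituent. The two ends of this chain, C4 and S1, take up the new bonds, and N3 in the middle gains none.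

The alkene has three substituents on its double bond C9-C5. C5 bears two methyl groups and no hydrogen. C9 bears one hydrogen and a phenyl ring, and that ring carries a chlorine on the carbon next to the one joined to C9.

The pairing runs end to end: C4 goes to C9, the carbon with the aryl ring, and S1 goes to C5, the carbon with the two methyl groups. New in the product is a five-membered ring of S1, N3, C4, C9 and C5, with no formal charges left on it, and C9 is drawn as a stereocentre of one configuration.

Both barriers are electronic energies in the gas phase, counted from the separated molecules, on geometries from B3LYP-D3(BJ)/def2-SVP. 4.6 kcal/mol at B3LYP-D3(BJ)/def2-SVP, 9.8 kcal/mol at ωB97M-V/def2-TZVP: this step's barrier moves by +5.2 kcal/mol between the two. Eight of ten of the 453 steps of its class computed alike show a move between +4.1 kcal/mol and +6.2 kcal/mol, with a median of +5.1 kcal/mol: this step lies inside that span. For a next step of this class computed alike: add the class's median to the barrier at B3LYP-D3(BJ)/def2-SVP and allow for 1.1 kcal/mol: so near the sum came to the barrier at ωB97M-V/def2-TZVP in eight of ten or more of these steps. Held against this step: the sum, 9.7 kcal/mol, lies 0.1 kcal/mol from the barrier at ωB97M-V/def2-TZVP, 9.8 kcal/mol: inside the allowance.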